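What happens in `[H]/N=[C:4](/[NH:7]N)[C:9](C)(C)[C:5]#N>>C[C:9](C)=[C:4]=N.N#[C:5][NH:7]N`, and how high is its barrier?

Start with the bonds: N7-C5 has to be made, while C9-C5 and N7-C4 have to be broken. In this step, as in every member of its class, a carbon-nitrogen bond forms, a carbon-carbon bond breaks, a carbon-nitrogen bond breaks and a carbon-carbon single bond becomes a double bond; the members are steps that start from one molecule, all from two public data sets and recomputed here. Of a structure only the changing bonds, and which of them have an atom in common, decide on membership; 10 non-hydrogen atoms is the largest member's size.

Now take the one reactant molecule patiently, atom by atom, as the drawing gives it. C4 has three neighbours: an imine nitrogen carrying one hydrogen, joined by a double bond, then N7 and C9, each joined by a single bond. N7 carries one hydrogen and an amino group. C9 is a quaternary carbon with two methyl groups, C4 and C5. C5 is the carbon of a cyano group. In the drawing, N7 and C5 are linked only through the chain that runs by way of C4 and C9. At the saddle point these four reacting atoms form a ring of four atoms. Two molecules come out of the step. In one, C4 stands between two double bonds, to C9 and to the imine nitrogen, and C9 bears its two methyl groups and nothing else. In the other, N7 bears the cyano group in place of C4, beside its hydrogen and its amino group.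

Both barriers are electronic energies in the gas phase, counted from the minimum at the reactant end of the path, on geometries from B3LYP-D3(BJ)/def2-SVP. From B3LYP-D3(BJ)/def2-SVP to ωB97M-V/def2-TZVP this step's barrier goes from 84.9 kcal/mol to 90.6 kcal/mol: by +5.7 kcal/mol. That move has a median of +3.8 kcal/mol in its class (419 steps computed alike) and runs from +0.7 kcal/mol to +7.7 kcal/mol in eight of ten: this step lies inside that span. Here the allowance outweighs the class's median move, +3.8 kcal/mol; for a next step of this class computed alike, add the class's median to its barrier at B3LYP-D3(BJ)/def2-SVP and allow 3.9 kcal/mol either way for the barrier at ωB97M-V/def2-TZVP: it held in eight of ten or more of these steps. With nothing added this step's barriers at B3LYP-D3(BJ)/def2-SVP and at ωB97M-V/def2-TZVP lie 5.7 kcal/mol apart; the class's median added gives a sum of 88.7 kcal/mol, 1.9 kcal/mol away: within the allowance. The 419 steps counted include this step.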